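`C/[N:9]=[C:6](\C(F)(F)F)[N:4]=[N+:5]=[N-:1]`

A methyl group on N9 and a trifluoromethyl group on C6 stand beside the reacting atoms of `C/[N:9]=[C:6](\C(F)(F)F)[N:4]=[N+:5]=[N-:1]>>C[n:9]1[c:6](C(F)(F)F)[n:4][n:5][n:1]1`. Neither group is touched in the step: each stays on its atom from one side of the arrow to the other. The reactant `C/[N:9]=[C:6](/[N:4]=[N+:5]=[N-:1])C(F)(F)F` is an open chain. N9 is an imine nitrogen, doubly bonded to C6, and C6 carries the azide chain through N4; that chain runs from N4 through N5 to the terminal N1, with a formal positive charge on N5 and a formal negative charge on N1. As drawn, the methyl group on N9 stands on the same side of the N9-C6 double bond as the trifluoromethyl group, and the azide chain stands on the opposite side.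

Counting along the chain from N9 through C6, N4 and N5, the terminal N1 is the fifth atom, so a bond between N9 and N1 closes a five-membered ring. This is the one new bond of the step: N9-N1 forms, and nothing breaks as drawn. The product `C[n:9]1[n:1][n:5][n:4][c:6]1C(F)(F)F` is a tetrazole, a ring of four nitrogens and one carbon, with the methyl group on the ring nitrogen N9 and the trifluoromethyl group on the neighbouring ring carbon C6. It carries no formal charges. Its ring is written with bonds of one kind, so the drawing alone assigns no single or double bond to N9-C6 or C6-N4.

How high is the saddle point between these two structures?

Energies are electronic, at B3LYP-D3(BJ)/def2-SVP; the barrier is counted from the minimum at the reactant end of the path; each number in a solvent rests on single points at the gas-phase geometries and is set against the gas phase; 0.5 kcal/mol or less counts as about the same. The calculation finds a barrier of 14.6 kcal/mol in the gas phase for this ring closure. In acetonitrile the conductor-like model lowers the barrier by 0.4 kcal/mol and SMD lowers it by 1.0 kcal/mol: the first counts as about the same as in the gas phase. In toluene the conductor-like model lowers the barrier by 0.2 kcal/mol and SMD lowers it by 0.7 kcal/mol: the first counts as about the same as in the gas phase. Acetonitrile and toluene leave the barrier about where the other does, 0.2 kcal/mol apart, both in the conductor-like model. The charges are IAO charges. The labelled atoms are the imine nitrogen N9, the carbon C6 and the three azide nitrogens N4, N5 and N1; at them N9-N1 forms, C6-N4 gains double-bond character, and N9-C6 and N5-N1 drop in bond order. Signs aside, the labelled atoms bear 0.24 e less charge at the transition state than at the reactant end of the path. Of every 100 steps computed alike whose labelled atoms bear over 0.10 e less charge, signs aside, at the transition state, acetonitrile in the conductor-like model lowers the barrier in 31, leaves it about the same in 36 and raises it in 33: this step is one of the 36 with about the same barrier; in SMD acetonitrile lowers this step's barrier.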